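Five atoms make up the ring in which the bonds change, and the reaction as drawn shows all of them: `[N-:6]=[N+:8]=[O:2].CC(C)O[CH:1]=[CH2:9]>>CC(C)O[C@@H:1]1[N:6]=[N:8][O:2][CH2:9]1`. As drawn, from left to right, this step is a 1,3-dipolar cycloaddition of nitrous oxide to an alkene. In `[N-:6]=[N+:8]=[O:2]` the chain of atoms runs N6, N8, O2, and in `[CH2:9]=[CH:1]OC(C)C` the double bond joins C1, which carries the isopropoxy group, to the methylene end C9. Two bonds form: O2-C9 closes one side of the ring and N6-C1 closes the other. Each new bond links an end of the three-atom chain to an end of the double bond, and N8, the middle atom, takes no new partner. C9-C1 drops to a single bond, and O2-N8 drops to a single bond as well.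

A synthetic chemist reading a calculation wants one number for a step like this, yet a single saddle point can be quoted in several ways. So the questions are plain. How high is the barrier? How far apart do its different versions lie?

Throughout, energies are given in electronic energy at ωB97M-V/def2-TZVP//B3LYP-D3(BJ)/def2-SVP in the gas phase and a barrier is counted from the separated molecules, unless something else is named. The bare saddle point stands at a barrier of 31.7 kcal/mol above the separated molecules, in electronic energy at ωB97M-V/def2-TZVP//B3LYP-D3(BJ)/def2-SVP in the gas phase. The next correction is zero-point energy, and with it the calculation arrives at a barrier of 32.3 kcal/mol above the separated molecules, in electronic energy with zero-point energy at ωB97M-V/def2-TZVP//B3LYP-D3(BJ)/def2-SVP in the gas phase. Going from electronic energy to electronic energy with zero-point energy at B3LYP-D3(BJ)/def2-SVP in the gas phase moves the barrier, counted from the separated molecules, by 0.6 kcal/mol: the two values count as about the same.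

The enthalpy of activation is the heat content of the transition state minus that of the separated molecules, with zero-point energy and thermal motion included. For this step the enthalpy version is a barrier of 31.6 kcal/mol above the separated molecules, in enthalpy at ωB97M-V/def2-TZVP//B3LYP-D3(BJ)/def2-SVP in the gas phase. Going from electronic energy to enthalpy at B3LYP-D3(BJ)/def2-SVP in the gas phase moves the barrier, counted from the separated molecules, by 0.1 kcal/mol: the two values count as about the same.

Free energy comes next, and its harmonic form puts the saddle point at a barrier of 42.6 kcal/mol above the separated molecules, in free energy (harmonic, 1 atm) at ωB97M-V/def2-TZVP//B3LYP-D3(BJ)/def2-SVP in the gas phase. Going from electronic energy to free energy (harmonic, 1 atm) at B3LYP-D3(BJ)/def2-SVP in the gas phase raises the barrier, counted from the separated molecules, by 10.9 kcal/mol. Treating the low modes after Grimme, the same saddle point sits at a barrier of 43.3 kcal/mol above the separated molecules, in free energy (low modes after Grimme, 1 atm) at ωB97M-V/def2-TZVP//B3LYP-D3(BJ)/def2-SVP in the gas phase. Going from electronic energy to free energy (low modes after Grimme, 1 atm) at B3LYP-D3(BJ)/def2-SVP in the gas phase raises the barrier, counted from the separated molecules, by 11.6 kcal/mol.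

The standard state is the last switch to read. With the molar standard state, the harmonic treatment brings a barrier of 40.7 kcal/mol above the separated molecules, in free energy (harmonic, 1 M) at ωB97M-V/def2-TZVP//B3LYP-D3(BJ)/def2-SVP in the gas phase. Going from electronic energy to free energy (harmonic, 1 M) at B3LYP-D3(BJ)/def2-SVP in the gas phase raises the barrier, counted from the separated molecules, by 9.0 kcal/mol. The low-mode treatment in that molar state brings a barrier of 41.4 kcal/mol above the separated molecules, in free energy (low modes after Grimme, 1 M) at ωB97M-V/def2-TZVP//B3LYP-D3(BJ)/def2-SVP in the gas phase. Going from electronic energy to free energy (low modes after Grimme, 1 M) at B3LYP-D3(BJ)/def2-SVP in the gas phase raises the barrier, counted from the separated molecules, by 9.7 kcal/mol.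

Where does the step lead? The step has a reaction energy that comes to -1.1 kcal/mol between the minima at the two ends of the path, in electronic energy at B3LYP-D3(BJ)/def2-SVP in the gas phase. The same step shows a reaction energy that comes to -7.4 kcal/mol between the minima at the two ends of the path, in electronic energy at ωB97M-V/def2-TZVP//B3LYP-D3(BJ)/def2-SVP in the gas phase.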